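Let us look at what sits around the reacting atoms in `Cc1ccc[n:4]c1.C[C:5](=[O:8])[O:1][OH:9]>>Cc1ccc[n+:4]([O-:9])c1.C[C:5]([OH:8])=[O:1]`. The ring on the left has six atoms. N4 carries no substituent and has a ring carbon on each side. The ring methyl group stands on a carbon one atom away from N4, with a single ring carbon between them. In the peracid, O9 carries H9 and is joined to O1. O1 is joined to C5, and C5 carries O8 as its carbonyl oxygen along with a methyl group.

The step drawn here, read from left to right, is an oxidation of a pyridine at nitrogen to its N-oxide by a peracid.

Reading the two sides against each other, N4-O9 forms and H9-O8 forms, while O9-H9 breaks and O9-O1 breaks. C5-O8 drops to a single bond, and O1-C5 rises to a double bond.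

What height belongs beside this step? From the structures alone, one would expect the lone pair of N4 to attack O9 along the weak oxygen-oxygen bond. The forecaster reasoned that H9 would shuttle across to O8 in the same motion. The forecaster thought the ring methyl group would make N4 slightly more nucleophilic. The forecaster judged that the weak bond and the shuttle should make the climb easier. For the whole step, one would expect a weak oxygen-oxygen single bond to be traded for a strong dative nitrogen-oxygen bond. The forecaster reasoned that the charge separation in the product would cost some of that gain. The forecaster concluded that the step should still run strongly downhill.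

Let us put the numbers on the board. For everything below, energies are given in electronic energy at ωB97M-V/def2-TZVP//B3LYP-D3(BJ)/def2-SVP in the gas phase, unless something else is named, and a barrier is counted from the separated molecules. The calculation assigns this saddle point a barrier in electronic energy above the separated molecules at ωB97M-V/def2-TZVP//B3LYP-D3(BJ)/def2-SVP in the gas phase that comes to 22.0 kcal/mol. The blind forecast of 18.0 kcal/mol for the barrier in electronic energy above the separated molecules at ωB97M-V/def2-TZVP//B3LYP-D3(BJ)/def2-SVP in the gas phase lies 4.0 kcal/mol under the calculated value.

Now the zero itself. The reactant end of the path is a minimum of its own, the complex of the two partners. From that complex we read a barrier in electronic energy above the complex of the two partners at ωB97M-V/def2-TZVP//B3LYP-D3(BJ)/def2-SVP in the gas phase that comes to 31.1 kcal/mol. How far apart do the two zeros lie? Counted from the complex of the two partners the barrier in electronic energy at B3LYP-D3(BJ)/def2-SVP in the gas phase is 14.0 kcal/mol higher than counted from the separated molecules. The depth of the complex is no sharp number here: in a double-zeta basis close partners borrow each other's basis functions, and that lowers both the complex and the transition state by a few kcal/mol against the separated molecules.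

Now we turn to the method applied to these geometries. With the saddle point and the minima on both sides kept as optimised at B3LYP-D3(BJ)/def2-SVP, the barrier in electronic energy above the separated molecules in the gas phase comes to 11.7 kcal/mol at B3LYP-D3(BJ)/def2-SVP, 12.9 kcal/mol at B3LYP-D3(BJ)/def2-TZVP, 23.4 kcal/mol at M06-2X/6-311+G(d,p), 21.6 kcal/mol at ωB97X-D/def2-TZVP and 22.0 kcal/mol at ωB97M-V/def2-TZVP. We take the shifts in turn. Going from B3LYP-D3(BJ)/def2-SVP to B3LYP-D3(BJ)/def2-TZVP//B3LYP-D3(BJ)/def2-SVP, in electronic energy in the gas phase, raises the barrier, counted from the separated molecules, by 1.2 kcal/mol. Next on the board, going from B3LYP-D3(BJ)/def2-SVP to M06-2X/6-311+G(d,p)//B3LYP-D3(BJ)/def2-SVP, in electronic energy in the gas phase, raises the barrier, counted from the separated molecules, by 11.7 kcal/mol. Then, going from B3LYP-D3(BJ)/def2-SVP to ωB97X-D/def2-TZVP//B3LYP-D3(BJ)/def2-SVP, in electronic energy in the gas phase, raises the barrier, counted from the separated molecules, by 9.9 kcal/mol.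

That leaves the place where the step leads. The step delivers a reaction energy of -22.1 kcal/mol in electronic energy between the separate, relaxed molecules of the two sides at ωB97M-V/def2-TZVP//B3LYP-D3(BJ)/def2-SVP in the gas phase. The blind forecast of -38.0 kcal/mol for the reaction energy in electronic energy between the separate, relaxed molecules of the two sides at ωB97M-V/def2-TZVP//B3LYP-D3(BJ)/def2-SVP in the gas phase lies 15.9 kcal/mol under the calculated value. The path closes with a reaction energy of -27.5 kcal/mol in electronic energy between the minima at the two ends of the path at ωB97M-V/def2-TZVP//B3LYP-D3(BJ)/def2-SVP in the gas phase. Its ends also carry a reaction energy of -29.7 kcal/mol in electronic energy between the minima at the two ends of the path at B3LYP-D3(BJ)/def2-SVP in the gas phase.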